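Read from the left of `[CH3:5][OH:4].N#CC[N:3]=[CH2:9]>>[CH2:5]=[O:4].N#CC[NH:3][CH3:9]`, methanol carries a hydroxyl group on C5, and the hydrogen of that group is H4. C5 also bears three hydrogens, and one of these is H5. The second molecule has a cyanomethyl group on N3, and N3 is joined by a double bond to C9, a methylene end with two hydrogens of its own. As drawn, from left to right, this step is an uncatalysed transfer of two hydrogens from an alcohol to an imine. The alcohol is `[CH3:5][OH:4]`, with O4 as its oxygen, and it holds single bonds alone. The imine is `[CH2:9]=[N:3]CC#N`; its two multiple bonds are the double bond between C9 and N3 and the triple bond of the cyano group. No bond of the cyano group forms or breaks, and the methylene group between that group and N3 keeps its bonds as well. The two hydrogens that change partners stand on neighbouring atoms of methanol, C5 and O4, and the two atoms that take them up, C9 and N3, are neighbours in the imine. On the alcohol side, C5-H5 breaks and O4-H4 breaks. On the imine side, C9-H5 forms and N3-H4 forms. Two bonds form and two break, and all four are bonds to hydrogen. No bond forms between a carbon, nitrogen or oxygen of one molecule and such an atom of the other, so the right side again holds two separate molecules. C5-O4 rises to a double bond and C9-N3 drops to a single bond. The right side therefore holds formaldehyde, in which O4 bears no hydrogen and C5 keeps two, and a secondary amine, in which N3 bears the former H4 and C9, now carrying the former H5, is a methyl carbon. B3LYP-D3(BJ)/def2-SVP, gas phase, for energies, geometries and harmonic frequencies alike; in this class two molecules meet at the saddle point, and both barriers count from the separated molecules. The energy that vibrations keep at absolute zero, the zero-point energy, differs between starting point and saddle point: that difference is added. In electronic energy 19.1 kcal/mol, with zero-point energy 17.4 kcal/mol: this reaction's correction comes to -1.7 kcal/mol. 76 reactions of the class are counted: their median correction is -1.3 kcal/mol, and four of five run from -2.0 kcal/mol to -0.7 kcal/mol. What to try on a further reaction of the class: take off 1.3 kcal/mol, allow a margin of 0.7 kcal/mol; at least four cases in five stayed inside that. Here: 19.1 kcal/mol less 1.3 kcal/mol leaves 17.8 kcal/mol, against 17.4 kcal/mol computed: 0.4 kcal/mol apart, inside the margin.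

How often such an estimate holds was counted on some computed cases of the class; for further cases it may hold less often.

B3LYP-D3(BJ)/def2-SVP puts this step's electronic barrier too low: on the same geometries ωB97M-V/def2-TZVP gives 30.2 kcal/mol.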